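Bonds to make and break in `Cl[c:5]1o[cH:3][cH:2][cH:8]1.COC(=O)C[CH:6]=[O:7]>>COC(=O)C[C@@H:6]1[C@@H:3]2O[C@@:5](Cl)([CH:8]=[CH:2]2)[O:7]1`: C3-C6 and C5-O7 form, and nothing breaks outright. Reading the labels off the left side: in the five-membered ring, C5 carries the chlorine and sits next to the ring oxygen, and C3 is on the other side of that oxygen, so C3 and C5 are the two ring carbons that take on a new partner. C6 is the aldehyde carbon, O7 is its oxygen, and a methylene links C6 to the ester group. On the right, C3 is bonded to C6 and C5 to O7, with the ring oxygen still bridging C3 and C5 and the chlorine still on C5. Around those two new bonds, the rest reorganises: C3-C2 and C8-C5 drop to single bonds, C2-C8 rises to a double bond, and C6-O7 drops to a single bond.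

As drawn, from left to right, this step is a hetero-Diels-Alder reaction of a diene with a heterodienophile. At the saddle point the reacting atoms form a ring of six atoms, and the transition state is exo.

Geometry note for later: the saddle point and the minima on both sides were optimised at B3LYP-D3(BJ)/def2-SVP, and every other level below is a single point on those geometries. How high is the barrier at that geometry level? What sign does the reaction energy take there? And how far do both numbers differ from level to level?

The setting, unless another is named: electronic energy, B3LYP-D3(BJ)/def2-SVP, the gas phase, with a barrier measured from the separated molecules. The calculation gives a barrier that comes to 19.3 kcal/mol in electronic energy above the separated molecules at B3LYP-D3(BJ)/def2-SVP in the gas phase. For the two sides of the step, it has a reaction energy of 0.3 kcal/mol in electronic energy between the separate, relaxed molecules of the two sides at B3LYP-D3(BJ)/def2-SVP in the gas phase.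

Now one basis set after another, starting with B3LYP-D3(BJ)/def2-TZVP. Single points there come out with a barrier that comes to 23.4 kcal/mol in electronic energy above the separated molecules at B3LYP-D3(BJ)/def2-TZVP//B3LYP-D3(BJ)/def2-SVP in the gas phase. The two sides are now separated by a reaction energy of 5.2 kcal/mol in electronic energy between the separate, relaxed molecules of the two sides at B3LYP-D3(BJ)/def2-TZVP//B3LYP-D3(BJ)/def2-SVP in the gas phase. Against the geometry's own level, with B3LYP-D3(BJ)/def2-SVP as the reference, B3LYP-D3(BJ)/def2-TZVP//B3LYP-D3(BJ)/def2-SVP gives a barrier, counted from the separated molecules, that is 4.1 kcal/mol higher, in electronic energy in the gas phase.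

Next basis set, with B3LYP/6-31G(d) as the level to check. The computed saddle point now stands at a barrier that comes to 25.3 kcal/mol in electronic energy above the separated molecules at B3LYP/6-31G(d)//B3LYP-D3(BJ)/def2-SVP in the gas phase. On the energy of the step itself, this level has a reaction energy of 4.9 kcal/mol in electronic energy between the separate, relaxed molecules of the two sides at B3LYP/6-31G(d)//B3LYP-D3(BJ)/def2-SVP in the gas phase. The shift reads like this: with B3LYP-D3(BJ)/def2-SVP as the reference, B3LYP/6-31G(d)//B3LYP-D3(BJ)/def2-SVP gives a barrier, counted from the separated molecules, that is 6.0 kcal/mol higher, in electronic energy in the gas phase.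

Last comes a level with another functional, and its single points yield a barrier that comes to 18.9 kcal/mol in electronic energy above the separated molecules at PBE0-D3(BJ)/def2-TZVP//B3LYP-D3(BJ)/def2-SVP in the gas phase. For the two sides they yield a reaction energy of -3.9 kcal/mol in electronic energy between the separate, relaxed molecules of the two sides at PBE0-D3(BJ)/def2-TZVP//B3LYP-D3(BJ)/def2-SVP in the gas phase. For the barrier, with B3LYP-D3(BJ)/def2-SVP as the reference, PBE0-D3(BJ)/def2-TZVP//B3LYP-D3(BJ)/def2-SVP moves the barrier, counted from the separated molecules, by no more than 0.4 kcal/mol, in electronic energy in the gas phase: the two values count as about the same.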